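`N#C[c:9]1[cH:5][cH:3]o[cH:2]1.N#C[CH:1]=[CH2:6]`

The bonds change within a ring of six atoms: C1 and C6 of `[CH2:6]=[CH:1]C#N`, and C2, C9, C5 and C3 of `N#C[c:9]1[cH:5][cH:3]o[cH:2]1`. In the drawn structures C3-C6 forms and C2-C1 forms. C5-C9 rises to a double bond, while C3-C5, C9-C2 and C6-C1 each drop to a single bond. The product `N#C[C:9]1=[CH:5][C@H:3]2[CH2:6][C@H:1](C#N)[C@@H:2]1O2` carries an oxygen bridge between C2 and C3, and the saddle point treated in this discussion is the exo one.

How high is the barrier of this single saddle point, and what must be specified alongside the figure? A convention comes before any value: what follows is electronic energy at ωB97M-V/def2-TZVP on geometries from B3LYP-D3(BJ)/def2-SVP in the gas phase wherever nothing else is named, with each barrier counted from the separated molecules. Under that convention the calculation gives a barrier of 21.0 kcal/mol in electronic energy above the separated molecules at ωB97M-V/def2-TZVP//B3LYP-D3(BJ)/def2-SVP in the gas phase.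

The kind of energy is taken up next. Zero-point energy is the vibrational energy that a molecule retains even in its lowest vibrational state. With this term included, the same saddle point shows a barrier of 22.5 kcal/mol in electronic energy with zero-point energy above the separated molecules at ωB97M-V/def2-TZVP//B3LYP-D3(BJ)/def2-SVP in the gas phase. The thermal terms then lead to a barrier of 21.7 kcal/mol in enthalpy above the separated molecules at ωB97M-V/def2-TZVP//B3LYP-D3(BJ)/def2-SVP in the gas phase. What does the step to free energy do? The computed result is a barrier of 35.2 kcal/mol in free energy (harmonic, 1 atm) above the separated molecules at ωB97M-V/def2-TZVP//B3LYP-D3(BJ)/def2-SVP in the gas phase. When the low modes are handled differently, the value becomes a barrier of 35.5 kcal/mol in free energy (low modes after Grimme, 1 atm) above the separated molecules at ωB97M-V/def2-TZVP//B3LYP-D3(BJ)/def2-SVP in the gas phase. The standard state remains to be chosen, and the alternative choice yields a barrier of 33.3 kcal/mol in free energy (harmonic, 1 M) above the separated molecules at ωB97M-V/def2-TZVP//B3LYP-D3(BJ)/def2-SVP in the gas phase. With both changes applied, the optimised structures give a barrier of 33.6 kcal/mol in free energy (low modes after Grimme, 1 M) above the separated molecules at ωB97M-V/def2-TZVP//B3LYP-D3(BJ)/def2-SVP in the gas phase.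

The second matter is the starting point of the count. From where is the climb to be reckoned when two molecules meet ahead of the saddle point? For the other starting point the calculation finds a barrier of 24.8 kcal/mol in electronic energy above the complex of the two partners at ωB97M-V/def2-TZVP//B3LYP-D3(BJ)/def2-SVP in the gas phase. The corresponding free-energy entry is a barrier of 28.9 kcal/mol in free energy (harmonic, 1 M) above the complex of the two partners at ωB97M-V/def2-TZVP//B3LYP-D3(BJ)/def2-SVP in the gas phase. How far apart do the two zeros lie at the level of the geometries themselves? There, counted from the complex of the two partners the barrier in electronic energy at B3LYP-D3(BJ)/def2-SVP in the gas phase is 4.9 kcal/mol higher than counted from the separated molecules. One caution: in a basis of this size each partner borrows the other's basis functions once the two are close, which lowers the complex and the transition state by a few kcal/mol against the separated molecules (basis-set superposition).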